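Which bonds have to be made and broken in `[H]/N=N\[C:2](C[CH2:6][C:1](C)(C)[CH3:4])=[O:8]>>C[C:1](C)=[CH2:4].[H]/N=N\[C:2]1([OH:8])C[CH2:6]1`? Two bonds form, C6-C2 and O8-H4, and two break, C1-C6 and C4-H4. Read the drawing with me. In the reactant, C2 carries O8 as a carbonyl oxygen, and a chain of two methylene carbons, the second of them C6, runs from C2 to C1. C1 bears three methyl groups, and C4 is one of them, with H4 as one of its hydrogens.

What happens to that chain? C6 leaves C1 and bonds to C2, so a three-membered ring closes in the second product. H4 passes from C4 to O8, which ends up as a hydroxyl oxygen on that ring carbon. C2-O8 drops to a single bond. C1-C4 rises to a double bond, and C1 departs with its two remaining methyl groups as the first product. Now count the atoms that take part: C6, C2, O8, H4, C4 and C1 make up a ring of six reacting atoms at the saddle point.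

The calculation located that saddle point and the minima on both sides at B3LYP-D3(BJ)/def2-SVP. Every other level you meet today is a single point on those structures. So you have two questions. How high is the barrier at each level? And how far does each level stand from the geometry's own?

To talk about energies you need a convention: unless something else is named, an energy here is an electronic energy at B3LYP-D3(BJ)/def2-SVP in the gas phase, and a barrier is counted from the minimum at the reactant end of the path. For this step, the geometry's own level has a barrier in electronic energy above the minimum at the reactant end of the path at B3LYP-D3(BJ)/def2-SVP in the gas phase that comes to 76.8 kcal/mol.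

What do the other levels say? Take them one at a time. The next entry is a barrier in electronic energy above the minimum at the reactant end of the path at B3LYP/def2-SVP//B3LYP-D3(BJ)/def2-SVP in the gas phase that comes to 78.0 kcal/mol. Then you have a barrier in electronic energy above the minimum at the reactant end of the path at M06-2X/def2-TZVP//B3LYP-D3(BJ)/def2-SVP in the gas phase that comes to 82.5 kcal/mol. The last of the set is a barrier in electronic energy above the minimum at the reactant end of the path at ωB97M-V/def2-TZVP//B3LYP-D3(BJ)/def2-SVP in the gas phase that comes to 85.1 kcal/mol.

Now look at the two ends of the path. The geometry's own level has a 35.8 kcal/mol reaction energy in electronic energy between the minima at the two ends of the path at B3LYP-D3(BJ)/def2-SVP in the gas phase. Beside it stands a 34.5 kcal/mol reaction energy in electronic energy between the minima at the two ends of the path at B3LYP/def2-SVP//B3LYP-D3(BJ)/def2-SVP in the gas phase. Next you have a 31.7 kcal/mol reaction energy in electronic energy between the minima at the two ends of the path at M06-2X/def2-TZVP//B3LYP-D3(BJ)/def2-SVP in the gas phase. The set closes with a 35.9 kcal/mol reaction energy in electronic energy between the minima at the two ends of the path at ωB97M-V/def2-TZVP//B3LYP-D3(BJ)/def2-SVP in the gas phase.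

Back to the saddle point, and to the second question. What does the dispersion term do here? At B3LYP-D3(BJ)/def2-SVP, in electronic energy, the D3(BJ) dispersion term lowers the barrier, counted from the minimum at the reactant end of the path, by 1.2 kcal/mol. What of the next level? Set against B3LYP-D3(BJ)/def2-SVP, M06-2X/def2-TZVP//B3LYP-D3(BJ)/def2-SVP raises the barrier, counted from the minimum at the reactant end of the path, by 5.7 kcal/mol, both in electronic energy in the gas phase. And the last one? Set against B3LYP-D3(BJ)/def2-SVP, ωB97M-V/def2-TZVP//B3LYP-D3(BJ)/def2-SVP raises the barrier, counted from the minimum at the reactant end of the path, by 8.3 kcal/mol, both in electronic energy in the gas phase.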